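Seeing the two structures, the forecaster thought of an oxygen anion on one ring and a benzylic carbon carrying bromine on the other molecule. The reaction as drawn is `c1(N(C)C)nc(C)[c:5](c(c1)C)[O-:3].c1cc([CH2:6][Br:7])ccc1F>>c1c([c:5]([O:3][CH2:6]c2ccc(cc2)F)c(nc1N(C)C)C)C.[Br-:7]`. As drawn, the step is a displacement of halide from an alkyl halide by an aryloxide.

The forecaster judged the oxygen anion O3 to be strongly basic. It reasoned that the dimethylamino group and the ring methyl groups should push electron density into the ring, and that this should make a better nucleophile than plain phenoxide. It also expected some charge to spread into the ring, which should leave the anion softer and less reactive than an alkoxide. The ring beside C6 should stabilise the flattened carbon at the transition state, and the para fluorine should have little net effect. Bromide should be an excellent leaving group. The forecaster concluded that the step should be clearly exothermic. It reasoned that all this should keep the barrier down. It thought the main brake should be how tightly the two partners bind each other before reaction.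

The forecaster reasoned that a clearly exothermic step should have a fairly early transition state. It expected C6-Br7 to be only moderately stretched there, and it expected O3-C6 to remain long.

Now to the calculation. The origin of both geometries and energies is a neural network potential named OrbMol v2. The zero is the complex of the two partners, in gas-phase electronic energy, save where noted. For the height of this one step, the calculation arrives at a 10.4 kcal/mol barrier. The blind guess of 7.0 kcal/mol for the barrier ended up 3.4 kcal/mol too low. The path was followed from a single starting conformer.

Next comes the look of the transition state. GFN2-xTB provided both the charges and the Wiberg bond orders. The three atoms around the displacement stand with O3-C6-Br7 at 164° in the transition state. The aryloxide has given up charge at the transition state, and the fluorobenzyl bromide has taken up charge at the saddle point. The optimised structure carries an O3-C6 bond order of 0.27 at the saddle and a C6-Br7 bond order of 0.47. C5-O3 is drawn as a single bond on both sides of the reaction. The computed structure assigns it a C5-O3 bond order of 1.29.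

That leaves the distances. O3-C6 is the bond that forms. The product has O3-C6 of length 1.45 Å at the path's end, and the transition state has O3-C6 at 2.15 Å in the transition state. The guess of 2.08 Å for O3-C6 came out 0.07 Å too short.

C6-Br7 is the bond that breaks. The reactant has C6-Br7 at 1.99 Å at the path's start, and the transition state has C6-Br7 of length 2.44 Å in the transition state. The guess of 2.33 Å for C6-Br7 turned out 0.11 Å too short. The potential was built to copy ωB97M-V/def2-TZVPD.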